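Let us begin with what the forecaster could see: the two drawn molecules, the list of bonds that change, the level and the medium. It could see no computed number of any kind. On our board stands `C[C:9]([CH:1]=[CH2:7])=[CH2:2].O=C/[CH:5]=[CH:6]/C(F)(F)F>>C[C:9]1=[CH:1][CH2:7][C@@H:6](C(F)(F)F)[C@H:5](C=O)[CH2:2]1`, and partner A is `[CH2:7]=[CH:1][C:9](=[CH2:2])C`, which bears C1, C2, C7 and C9, and partner B is `O=C/[CH:5]=[CH:6]/C(F)(F)F`, which bears C5 and C6. Reading the drawing, C7-C6 forms and C2-C5 forms, and a six-membered ring closes in the product. The methyl group sits on C9, the aldehyde group on C5 and the trifluoromethyl group on C6.

Now the reasoning from the structures alone. The forecaster reasoned that the methyl group on C9 should put the largest frontier coefficient of the diene on C2. It thought the aldehyde group to be the stronger polarising group of the two, so that C6 should be the most electrophilic carbon of the alkene. The forecaster judged the pairing drawn here to be the less well matched orientation, and it reasoned that this should add to the barrier. It expected the new bond at C6 to be the shorter of the two, though somewhat stretched by the size of the trifluoromethyl group next to it. The bond at C5 was expected to be the longer one. The forecaster argued that both distances would still be much longer than finished single bonds, and it pictured the carbons as only slightly pyramidalised, so it expected an early transition state. For the barrier, the forecaster pictured an electronic part plus the entropic price of bringing two molecules together, and it expected the mismatch and the large group to push the value upward.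

We turn to the calculation, geometry before energy. The saddle point is an endo arrangement in which the aldehyde carbonyl group is s-cis to the C5-C6 double bond and the reacting atoms form a ring of six atoms, and it carries a single imaginary frequency of 381i cm-1. The optimised structure has C7-C6 at 2.12 Å at the transition state. For this contact, the forecast of 2.22 Å for C7-C6 is 0.10 Å longer than the calculated value and counts as a hit. Across the ring we find C2-C5 at 2.48 Å. The forecast of 2.40 Å for C2-C5 is 0.08 Å shorter than the calculated value and counts as a hit.

How far have the bonds come? A word on definitions: charges are IAO charges and bond orders are Wiberg bond orders in the IAO basis, at B3LYP-D3(BJ)/def2-SVP. By that count, C7-C6 has made 42% of its change in bond order at the transition state, and C2-C5 has made 23% of its change in bond order. We also note that the two forming bonds have made 32% of their change in bond order on average. On the place of the saddle point along the path, the blind forecast that the transition state would be early holds: this is an early transition state.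

Then the height of the climb. Our convention: barriers are counted from the separated molecules; unless something else is named they are given in free energy (harmonic, 1 M), in the gas phase, at ωB97M-V/def2-TZVP//B3LYP-D3(BJ)/def2-SVP. The purely electronic figure on the optimisation surface is a 4.9 kcal/mol barrier in electronic energy above the separated molecules at B3LYP-D3(BJ)/def2-SVP in the gas phase. With the reference functional, the computation arrives at a 26.6 kcal/mol barrier in free energy (harmonic, 1 M) above the separated molecules at ωB97M-V/def2-TZVP//B3LYP-D3(BJ)/def2-SVP in the gas phase. As to that height, the blind forecast of 28.0 kcal/mol for the barrier in free energy (harmonic, 1 M) above the separated molecules at ωB97M-V/def2-TZVP//B3LYP-D3(BJ)/def2-SVP in the gas phase lies 1.4 kcal/mol over the calculated value and counts as a hit.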